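The forecaster could see the structures, the bonds that change, the level and the medium, but no number of the calculation. The reaction as drawn is `c1[c:9](c2C=CC(C)(Oc2c(c1OC)C(=O)C)C)[O-:2].[CH3:8][Br:6]>>c1(c[c:9]([O:2][CH3:8])c2c(c1C(C)=O)OC(C)(C)C=C2)OC.[Br-:6]`. As drawn, the step is a displacement of halide from an alkyl halide by an aryloxide. The anionic oxygen O2 sits on C9, a carbon of a benzene ring that also bears a methoxy group and an acetyl group, the latter para to C9. The ring is fused to a six-membered ring holding one oxygen atom, a carbon with two methyl groups and a carbon-carbon double bond. C8 is the methyl carbon of the bromomethane, bonded to Br6. O2-C8 forms and C8-Br6 breaks.

The forecaster pictured O2 attacking C8 from the back, with bromide leaving on the far side. It reasoned that a methyl carbon and a good leaving group should favour the attack. The forecaster judged O2 to be a stabilized aryloxide oxygen, its charge spread into the ring and onto the acetyl group. Such a nucleophile should face a higher barrier than an alkoxide would. The forecaster assumed a small upward shift of the estimate for soft motion lost at the transition state. It expected the step to release energy, since a strong carbon-oxygen bond should replace a weak carbon-bromine bond. The forecaster concluded that the transition state should be moderately central. It then guessed one length for the forming bond and one for the stretched breaking bond.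

The origin of geometries and energies is OrbMol v2 (a neural network potential). Here, energies are gas-phase free energy (298 K and 1 atm, Grimme's treatment of low modes), counted from the complex of both partners, unless noted. The computation yields a barrier of 14.3 kcal/mol. The blind guess of 17.0 kcal/mol for the barrier was 2.7 kcal/mol too high. A single starting conformer underlies the barrier.

Now the transition state itself. GFN2-xTB gave both the charges and the Wiberg bond orders. The structure carries an O2-C8 bond order of 0.35 at the transition state, a C8-Br6 bond order of 0.56 and a C9-O2 bond order of 1.36. The substrate has given up charge at the saddle point, and the bromomethane has taken up charge at the transition state. The breaking bond has C8-Br6 at 1.96 Å at the reactant end of the path and C8-Br6 at 2.36 Å at the saddle point. The forecast of 2.32 Å for C8-Br6 was 0.04 Å too short. The forming bond has O2-C8 at 1.43 Å at the end of the path and O2-C8 at 2.01 Å at the saddle. The forecast of 2.00 Å for O2-C8 came out 0.01 Å too short. The potential was fitted to ωB97M-V/def2-TZVPD.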